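A: The forecaster thought at once of a four-electron ring closure on seeing `C/[CH:7]=[C:1](\N)[CH:8]=[C:4]=O` beside `C[CH:7]1[C:4](=O)[CH:8]=[C:1]1N`. The chain runs from the methyl-bearing C7 through C1 and C8 to C4, and its two ends join.

B: What do the drawn structures fix by themselves?

A: C7-C4 forms, and that closes a ring of four atoms. C1-C7 drops to a single bond. C1-C8 rises to a double bond. C8-C4 drops to a single bond. The amino group stays on C1, the oxygen stays on C4, and nothing is cut.

B: How did the forecaster get from there to a height for the barrier?

A: The forecaster reasoned that the cost would lie in twisting the chain ends and bringing C7 toward C4. It reasoned, mistakenly, that the amino group would stabilise the open chain through its conjugation with the ketene end, and that this help would largely be lost in the ring; in fact the amino group is only cross-conjugated with the ketene, and gains direct conjugation with the carbonyl in the ring. The forecaster also thought that the small ring would cost energy along the way. It therefore expected a barrier somewhat above that of the unsubstituted parent closure.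

B: And the geometry?

A: The forecaster assumed that closures of this kind would reach the saddle point with the new bond still well above its final length. It judged that the open chain and the ring should lie close in energy, and that the saddle point should therefore stand in the middle of the path.

B: Then to the calculation, geometry to begin with. Where does the new bond stand?

A: The calculation gives C7-C4 at 2.17 Å at the transition state, and the vibration along the path appears as a single imaginary frequency of 425i cm-1. The closed ring has C7-C4 at 1.58 Å at the product end of the path. As for the course of the closure, the path runs in one stage.

B: A length is one yardstick. How is the bonding counted?

A: A word on terms: by bond order is meant the Wiberg bond order in the IAO basis, by charge the IAO charge, at B3LYP-D3(BJ)/def2-SVP. The calculation finds a C7-C4 bond order of 0.39 at the transition state, and C7-C4 has covered 40% of the way to its product bond order.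

B: What of the three bonds of the chain at that point?

A: The calculation gives a C1-C7 bond order of 1.28, a C1-C8 bond order of 1.24 and a C8-C4 bond order of 1.42.

B: Do the two joining carbons carry opposite charges?

A: The open chain has C7 with a charge of -0.24 e at the reactant end of the path and C4 with a charge of 0.44 e. The saddle point has C7 with a charge of -0.27 e at the transition state and C4 with a charge of 0.39 e.

B: Now the energies. On what footing?

A: For everything that comes next, the level is ωB97M-V/def2-TZVP//B3LYP-D3(BJ)/def2-SVP in the gas phase and the energies are given in electronic energy, unless something else is named; a barrier is counted from the minimum at the reactant end of the path. The calculation gives an 18.3 kcal/mol barrier in electronic energy above the minimum at the reactant end of the path at ωB97M-V/def2-TZVP//B3LYP-D3(BJ)/def2-SVP in the gas phase.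

B: How do the other functionals see the same geometry?

A: According to the calculation, on this one geometry the barrier in electronic energy above the minimum at the reactant end of the path in the gas phase comes to 15.7 kcal/mol at B3LYP-D3(BJ)/def2-SVP, 19.4 kcal/mol at M06-2X/def2-TZVP and 18.3 kcal/mol at ωB97M-V/def2-TZVP.

B: And the ring against the open chain?

A: The calculation gives a reaction energy of -8.3 kcal/mol in electronic energy between the minima at the two ends of the path at ωB97M-V/def2-TZVP//B3LYP-D3(BJ)/def2-SVP in the gas phase. At this level the ring lies further below the open chain than the forecaster expected when it judged the two close in energy.

B: Then the guesses, one at a time. The distance?

A: On the new bond, the blind forecast of 2.15 Å for C7-C4 at the transition state came out 0.02 Å too short, which counts as a hit.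

B: The place of the saddle point on the path?

A: There, the blind forecast that the transition state would be central holds: the transition state is central.

B: And the height?

A: On the energy, the blind forecast of 26.0 kcal/mol for the barrier in electronic energy above the minimum at the reactant end of the path at ωB97M-V/def2-TZVP//B3LYP-D3(BJ)/def2-SVP in the gas phase came out 7.7 kcal/mol too high.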